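In `c1cc([C@@H:7]2[CH:2]=[CH:4][CH2:6][N:3]=[N:5]2)ccn1>>c1cc(/[CH:7]=[CH:2]\[CH:4]=[CH2:6])ccn1.[N:5]#[N:3]`, a pyridine ring and one hydrogen sit on C7, and two hydrogens sit on C6; these two carbons carry the nitrogens. As drawn, from left to right, this step is a retro-Diels-Alder loss of dinitrogen from a 3,6-dihydropyridazine to a diene.

What does the reactant look like? It is a ring of six atoms: C7, C2, C4, C6, N3 and N5. C2 and C4 share a carbon-carbon double bond, and N3 and N5 share a nitrogen-nitrogen double bond. N5 is joined to C7 and N3 to C6. The pyridine ring is attached to C7 through the carbon opposite its nitrogen.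

Which bonds break? Two do, C7-N5 and C6-N3. The ring opens, and N3 and N5 depart as dinitrogen, a molecule held by a triple bond.

What is new in the diene `[CH2:6]=[CH:4]/[CH:2]=[CH:7]\c1ccncc1`? C7-C2 rises to a double bond, drawn Z, and C4-C6 rises to a double bond. C2-C4 drops to a single bond. C7 now bears the pyridine ring and one hydrogen at one end of the open chain, and C6 is a methylene end at the other.

On geometries from B3LYP-D3(BJ)/def2-SVP throughout: electronic energies in the gas phase, with barriers from the reactant at its lowest located minimum. 11.5 kcal/mol at M06-2X/def2-TZVP, 13.0 kcal/mol at ωB97M-V/def2-TZVP: this step's barrier moves by +1.5 kcal/mol between the two. Over 337 steps of the class, computed alike, that change has a median of +1.1 kcal/mol; its middle eight tenths run from +0.9 kcal/mol to +1.5 kcal/mol: this step lies at the upper edge of that span. Take the barrier at M06-2X/def2-TZVP of a next step computed alike and add the median of its class; the barrier at ωB97M-V/def2-TZVP should lie within 0.4 kcal/mol of that: the sum lay that near in eight of ten or more of the steps counted. This step's own barriers, 11.5 kcal/mol at M06-2X/def2-TZVP and 13.0 kcal/mol at ωB97M-V/def2-TZVP, differ by 1.5 kcal/mol; once the median is added the distance is 0.4 kcal/mol (the sum: 12.6 kcal/mol): within the allowance. This step belongs to the 337 steps counted.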